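I start where the forecaster started. It saw the structures, the bonds that change, the level and the medium. No number of the calculation was in view, and none is in mine yet.

The reaction as drawn: `[H]/[N:7]=[N:6]\[NH:3][C:8](C)(C)[CH3:9]>>C[C-:8](C)/[NH+:3]=[N:6]\[NH:7][CH3:9]`.

I read the left side first. C8 is the central carbon of a tert-butyl group. It carries three methyl groups, and C9 is one of them. C8 is also bonded to N3, which carries a hydrogen. N3 is joined to N6, and N6 is doubly bonded to N7, which carries a hydrogen too.

Now the right side. C9 sits on N7. C9-N7 forms and C8-C9 breaks. N6-N7 drops to a single bond. N3 is drawn doubly bonded to N6, with a positive formal charge. C8 keeps two methyl groups and is drawn with a negative formal charge. C8-N3 is drawn single on both sides. I commit to that reading: one methyl group moves from one end of the chain to the other.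

What should that cost? The forecaster reasoned that C9 would have to cross the chain from C8 to N7. It pictured C9 partly bonded to both ends on the way. It argued that alkyl groups should migrate reluctantly, because a carbon p orbital would span two centres poorly. The forecaster mistakenly thought that nothing on C8 would stabilise the carbanion, though the adjacent positive N3 and conjugation with the N3-N6 double bond both do. It judged that the two remaining methyl groups would make that charge worse. The forecaster reasoned that the charge-separated product would be very high in energy, so the step should be strongly uphill. It expected both burdens to push the barrier up. The forecaster concluded that the transition state would be late. It expected C8-C9 to be stretched past a normal single bond, and it expected C9-N7 to be fairly short yet longer than a normal carbon-nitrogen single bond.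

Now the calculation. I want the motion before anything else. The saddle carries a single imaginary frequency of 602i cm-1. Along the path the bonds change in one stage. In that motion, C9-N7 makes up 75% of the stretching of the two forming and breaking bonds in the imaginary mode, and C8-C9 makes up 25% of the stretching of the two forming and breaking bonds in the imaginary mode.

Next the geometry, one bond at a time. I take the bond that breaks and begin from a C8-C9 distance of 1.54 Å at the reactant end of the path. The optimised structure of the saddle then has a C8-C9 distance of 2.45 Å at the transition state. The forecast of 2.25 Å for C8-C9 is 0.20 Å shorter than the calculated value.

I turn to the bond that forms. The path ends on a C9-N7 distance of 1.46 Å at the product end of the path. I step back along it to a C9-N7 distance of 2.07 Å at the transition state. The forecast of 2.00 Å for C9-N7 is 0.07 Å shorter than the calculated value and counts as a hit.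

Lengths alone leave me short of the electrons, so I go to the bonding. For this, charges are IAO charges and bond orders are Wiberg bond orders in the IAO basis. The migrating carbon shows a bond order of 0.53 for C9-N7 at the transition state and a bond order of 0.36 for C8-C9. The chain shows a bond order of 1.28 for C8-N3 and a bond order of 1.46 for N6-N7.

How far has each bond come? C9-N7 stands at 51% of its change in bond order, and C8-C9 stands at 65% of its change in bond order. The two forming and breaking bonds have made 58% of their change in bond order on average. On the position of the saddle along the path: the blind forecast that the transition state would be late does not hold: the transition state is central.

Charges come next, each atom beside itself. For C8 I note a charge of 0.13 e on C8 at the reactant end of the path and then a charge of 0.06 e on C8 at the transition state. The migrating carbon C9 has a charge of -0.39 e on C9 at the reactant end of the path and then a charge of -0.45 e on C9 at the transition state. The receiving atom N7 has a charge of -0.35 e on N7 at the reactant end of the path and then a charge of -0.30 e on N7 at the transition state.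

One question remains: how high is it? I fix the convention now. Energies are given in electronic energy at B3LYP-D3(BJ)/def2-SVP in the gas phase, unless something else is named, and a barrier is counted from the minimum at the reactant end of the path. For the whole step I write down a reaction energy in electronic energy between the minima at the two ends of the path at B3LYP-D3(BJ)/def2-SVP in the gas phase that comes to 25.5 kcal/mol. For the climb I write down a barrier in electronic energy above the minimum at the reactant end of the path at B3LYP-D3(BJ)/def2-SVP in the gas phase that comes to 75.6 kcal/mol. The blind forecast of 68.0 kcal/mol for the barrier in electronic energy above the minimum at the reactant end of the path at B3LYP-D3(BJ)/def2-SVP in the gas phase lies 7.6 kcal/mol under the calculated value. On the same geometries the more reliable ωB97M-V/def2-TZVP gives this step a barrier of 82.8 kcal/mol. ωB97M-V/def2-TZVP also gives this step a reaction energy of +32.0 kcal/mol, though there it is not clearly the better level.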